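`CCCC(C)(C)[S@H+:3][SiH2-:8]>>CCCC(C)(C)[S:3][SiH3:8]`

`COc1cccc(C(C)(C)[S@@H+:3][SiH2-:8])c1>>COc1cccc(C(C)(C)[S:3][SiH3:8])c1`

Each of the two reactions drawn here, read from left to right, is a shift of a hydrogen from sulfur to silicon in the Lewis adduct of a silylene with a single thiol molecule, the second half of the insertion into the S-H bond, computed in the gas phase.

What stays the same in the propyl member and the 3-methoxyphenyl member is the reacting core. In each reactant, sulfur S3 carries a formal plus charge and three bonds: one to H3, one to silicon Si8, and one to a carbon that also bears two methyl groups. Si8 carries a formal minus charge and two hydrogens of its own, besides its bond to S3. In both reactions S3-H3 breaks and Si8-H3 forms, so H3 ends up on silicon. Si8-S3 is drawn as a single bond on both sides of the arrow. The one group that changes is the third substituent on the carbon attached to S3. In the propyl member it is a straight chain of three carbons; in the 3-methoxyphenyl member it is a benzene ring joined there directly, with a methoxy group meta to that joint. That carbon makes and breaks no bond itself. It stands next to S3, and the changed group is bonded to it, so the group is two bonds away from S3 and three from Si8. Each product is a neutral sulfide: S3 has two bonds, to that carbon and to Si8, and Si8 carries three hydrogens, the former H3 among them.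

The numbers compared are electronic energies in the gas phase; a gap is called only where it is larger than 1.0 kcal/mol; the energies at both levels rest on the geometries optimised at B3LYP-D3(BJ)/def2-SVP; a barrier means, for both members, the height above the reactant at its lowest located minimum. The propyl member comes to a barrier of 18.8 kcal/mol at B3LYP-D3(BJ)/def2-SVP, the 3-methoxyphenyl member to one of 18.2 kcal/mol, a gap of 0.6 kcal/mol: too close to call. The propyl member's barrier stands at 22.3 kcal/mol and the 3-methoxyphenyl member's at 21.1 kcal/mol at ωB97M-V/def2-TZVP, a gap of 1.2 kcal/mol with the 3-methoxyphenyl member as the lower. The propyl member's barrier moves by +3.5 kcal/mol from B3LYP-D3(BJ)/def2-SVP to ωB97M-V/def2-TZVP, the 3-methoxyphenyl member's by +2.9 kcal/mol; taken as the 3-methoxyphenyl member's barrier less the propyl member's, the gap is -0.6 kcal/mol at B3LYP-D3(BJ)/def2-SVP and -1.2 kcal/mol at ωB97M-V/def2-TZVP, a move of 0.6 kcal/mol. Across 157 counted pairs of 136 reactions in this class, a barrier's move has a median size of 3.8 kcal/mol, a gap's move one of 0.5 kcal/mol, and eight of ten gaps move by no more than 0.9 kcal/mol; where the gap is called at B3LYP-D3(BJ)/def2-SVP, in 58 pairs, the order holds at ωB97M-V/def2-TZVP in 46, turns in 1 and is too close to call in 11; this pair is one of those counted. With a further pair of the class in view, the gap at B3LYP-D3(BJ)/def2-SVP carries over to ωB97M-V/def2-TZVP as it is, within 0.9 kcal/mol in eight cases of ten; a barrier by itself moves by 3.8 kcal/mol in the median, at least twice as far as a gap (0.5 kcal/mol); these numbers leave aside how near either level comes to the truth. For this pair the gap's move is 0.6 kcal/mol: within the 0.9 kcal/mol that covers eight cases of ten; the order of the two is too close to call at B3LYP-D3(BJ)/def2-SVP and called at ωB97M-V/def2-TZVP, with the 3-methoxyphenyl member the lower.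

How often such an estimate holds was counted on some computed cases of the class; for further cases it may hold less often.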